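`FC(F)(F)c1cccc([C:6]#[N+:9][O-:4])c1.COC(=O)[C:3]#[C:7]C(F)(F)F`

Let us start, as you always do, with the bonds. Two new bonds have to be made: C6-C3 forms, and O4-C7 forms. Nothing in the drawing is broken outright. Look at the whole reaction with its labels, `FC(F)(F)c1cccc([C:6]#[N+:9][O-:4])c1.COC(=O)[C:3]#[C:7]C(F)(F)F>>COC(=O)[c:3]1[c:6](-c2cccc(C(F)(F)F)c2)[n:9][o:4][c:7]1C(F)(F)F`, and find the five atoms that matter.

Who brings what? One reactant, `FC(F)(F)c1cccc([C:6]#[N+:9][O-:4])c1`, carries a chain of three reacting atoms: the carbon C6, bonded to the benzene ring, then the nitrogen N9 with its formal positive charge, then the oxygen O4 with its formal negative charge. That benzene ring also bears a trifluoromethyl group. The other reactant, `COC(=O)[C:3]#[C:7]C(F)(F)F`, is an alkyne. Its carbon C3 carries the methyl ester group, and its carbon C7 carries a trifluoromethyl group of its own. Now read the product, `COC(=O)[c:3]1[c:6](-c2cccc(C(F)(F)F)c2)[n:9][o:4][c:7]1C(F)(F)F`. You see a five-membered ring made of C3, C6, N9, O4 and C7. Three atoms come from the one molecule and two from the alkyne. In the drawing, the triple bond C6-N9 drops to a ring bond of the heterocycle, and the triple bond C3-C7 becomes a ring bond as well.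

What do the drawings leave open? Three things. Where on the path does the transition state lie? How high is it? And how do the two new bonds stand to each other when you reach it? Keep these questions in mind as you walk from the reactant end to the product end.

Two conventions come before any number. For the energies, what follows is electronic energy at B3LYP-D3(BJ)/def2-SVP in the gas phase wherever nothing else is named, with each barrier counted from the complex of the two partners. For the bonding, the bond orders are of Wiberg's kind, in the IAO basis.

Now look at the two ends of the chain, C6 and O4, as they face the two alkyne carbons at the reactant end of the walk. There, at 1% of the stretch of the path in which the bonds change the electronic energy at B3LYP-D3(BJ)/def2-SVP in the gas phase is 8.5 kcal/mol above the complex of the two partners, with C6-C3 at 2.61 Å (bond order 0.05), O4-C7 at 2.40 Å (0.08).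

Where is the top? In the calculation, the transition state lies at 29% of the stretch of the path in which the bonds change. How should you classify that position? Judged by how far the bond changes have come, the transition state is early. How high is it, then? The saddle point stands for a barrier in electronic energy above the complex of the two partners at B3LYP-D3(BJ)/def2-SVP in the gas phase that comes to 13.4 kcal/mol. A second treatment of the same geometries yields a barrier in electronic energy above the complex of the two partners at ωB97M-V/def2-TZVP//B3LYP-D3(BJ)/def2-SVP in the gas phase that comes to 14.0 kcal/mol.

And the two new bonds at that top? The computed bond orders say that O4-C7 and C6-C3 are about equally far along at the transition state. Is there any resting place on the way? The path has a single stage.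

What remains to look at is the product end. Turn your eyes to the same two contacts once more, now as edges of the closing ring, and read their lengths and bond orders beside the energy. Close to the end of the walk, at 96% of the stretch of the path in which the bonds change the electronic energy at B3LYP-D3(BJ)/def2-SVP in the gas phase is 48.8 kcal/mol below the complex of the two partners, with C6-C3 at 1.50 Å (bond order 1.14), O4-C7 at 1.43 Å (1.07).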